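Look with me at the step as drawn, `CC(C)(C)[SiH2:9][CH2:2]/[CH:8]=[CH:6]/C>>CC(C)(C)[SiH2:9][C@@H:6](C)[CH:8]=[CH2:2]`, and begin with the groups at the reacting atoms. As drawn, from left to right, this step is a 1,3-silyl shift of an allylsilane. What sits on Si9? You find a tert-butyl group and two hydrogens, along with C2, a methylene group bonded to C8. C8 carries one hydrogen and is double-bonded to C6, with the double bond drawn trans, and C6 carries a hydrogen and a methyl group. The reactant is an allylsilane with its silicon on the methylene end of the chain. And the product? It is a silane too: C6 is bonded to Si9, the methyl group, a hydrogen and C8, and this stereocentre is drawn with one configuration. C2 is now a terminal methylene group on C8. Which bonds change? Si9-C6 forms and Si9-C2 breaks: silicon passes from one end of the three-carbon unit to the other. C2-C8 rises to a double bond, and C8-C6 drops to a single bond. A reaction energy is the difference between the reactant and the product, each at its lowest located minimum; the energies are electronic, in the gas phase; one set of geometries, optimised at B3LYP-D3(BJ)/def2-SVP, serves both levels. This step's reaction energy reads 5.1 kcal/mol at B3LYP/def2-SVP and 4.1 kcal/mol at B3LYP-D3(BJ)/def2-SVP: a shift of -1.0 kcal/mol. Within the class, over 227 counted steps, shifts run from -2.8 kcal/mol to -0.7 kcal/mol in eight cases of ten, with a median of -2.0 kcal/mol; this step, one of those counted, lies inside that span. As to a further step of the class, the class's rule gives that step's reaction energy at B3LYP-D3(BJ)/def2-SVP as the one at B3LYP/def2-SVP less 2.0 kcal/mol, with a margin of 1.3 kcal/mol (how far that span reaches from its median); the margin tells how well the one level can stand in for the other in this class, not how accurate either is. Worked on this step, 5.1 kcal/mol less 2.0 kcal/mol makes 3.1 kcal/mol; the value computed at B3LYP-D3(BJ)/def2-SVP is 4.1 kcal/mol; the two values lie 1.0 kcal/mol apart, inside the margin.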